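What sits on the reacting atoms? The drawing has to answer that: `COc1cccc([NH2+:4][BH3-:1])c1.C[N:6]=[CH2:7]>>COc1cccc([NH:4][BH2:1])c1.C[NH:6][CH3:7]`. On the left, B1 carries three hydrogens, H1 among them, and a formal negative charge. Its neighbour N4 carries a formal positive charge, two hydrogens, H4 among them, and an aryl ring with a methoxy group meta to the nitrogen. On the imine, C7 is a methylene end and N6 bears a methyl group. The step drawn here, read from left to right, is a transfer of two hydrogens from an amine borane to an imine. What must change can be read as well: H4-N4 and B1-H1 break, H4-N6 and H1-C7 form, and C7-N6 drops to a single bond.

What should that cost? The forecaster pictured both hydrogens moving in one cyclic and synchronised shift. It reasoned that no charged intermediate would form, and that this would keep the climb in check. And where should the step end? The forecaster reasoned that the two new bonds to hydrogen would be strong, and that the step should run downhill. It thought the aryl ring would compete for the lone pair on N4, and that this would somewhat reduce the stabilisation of the boron-nitrogen product.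

Before any number can mean anything, a convention has to be fixed. Here the level is ωB97M-V/def2-TZVP//B3LYP-D3(BJ)/def2-SVP in the gas phase, energies are told in electronic energy and a barrier is measured from the separated molecules, save where something else is named. How high, then, is the saddle point? The climb to it is a 10.5 kcal/mol barrier in electronic energy above the separated molecules at ωB97M-V/def2-TZVP//B3LYP-D3(BJ)/def2-SVP in the gas phase. The blind forecast of 19.0 kcal/mol for the barrier in electronic energy above the separated molecules at ωB97M-V/def2-TZVP//B3LYP-D3(BJ)/def2-SVP in the gas phase lies 8.5 kcal/mol over the calculated value.

But a sceptic asks where the count begins. The two partners also form a complex, and that complex is a starting point of its own. Taken from there, the same saddle point carries a 21.2 kcal/mol barrier in electronic energy above the complex of the two partners at ωB97M-V/def2-TZVP//B3LYP-D3(BJ)/def2-SVP in the gas phase. How far apart do the two zeros lie? Counted from the complex of the two partners the barrier in electronic energy at B3LYP-D3(BJ)/def2-SVP in the gas phase is 14.5 kcal/mol higher than counted from the separated molecules. Keep basis-set superposition in mind: with a double-zeta basis, partners that sit close use each other's basis functions, so the complex and the saddle point both come out a few kcal/mol too low relative to the separated molecules.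

What does the method contribute once the geometries are held fixed? The barrier in electronic energy above the separated molecules in the gas phase, always with the saddle point and the minima on both sides as optimised at B3LYP-D3(BJ)/def2-SVP, comes to 2.2 kcal/mol at B3LYP-D3(BJ)/def2-SVP, 5.0 kcal/mol at B3LYP-D3(BJ)/6-31G(d), 8.2 kcal/mol at M06-2X/6-31G(d) and 10.5 kcal/mol at ωB97M-V/def2-TZVP. The next thing to know is the shift against the geometry's own level, one method at a time. From B3LYP-D3(BJ)/def2-SVP to B3LYP-D3(BJ)/6-31G(d)//B3LYP-D3(BJ)/def2-SVP the barrier, counted from the separated molecules, rises by 2.8 kcal/mol; both barriers are in electronic energy in the gas phase. From B3LYP-D3(BJ)/def2-SVP to M06-2X/6-31G(d)//B3LYP-D3(BJ)/def2-SVP the barrier, counted from the separated molecules, rises by 6.0 kcal/mol; both barriers are in electronic energy in the gas phase.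

Where does the step lead? The step shows a -28.4 kcal/mol reaction energy in electronic energy between the minima at the two ends of the path at ωB97M-V/def2-TZVP//B3LYP-D3(BJ)/def2-SVP in the gas phase. The step has a -27.7 kcal/mol reaction energy in electronic energy between the minima at the two ends of the path at B3LYP-D3(BJ)/def2-SVP in the gas phase. The step carries a -33.1 kcal/mol reaction energy in electronic energy between the separate, relaxed molecules of the two sides at ωB97M-V/def2-TZVP//B3LYP-D3(BJ)/def2-SVP in the gas phase. The blind forecast of -16.0 kcal/mol for the reaction energy in electronic energy between the separate, relaxed molecules of the two sides at ωB97M-V/def2-TZVP//B3LYP-D3(BJ)/def2-SVP in the gas phase lies 17.1 kcal/mol over the calculated value.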